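Read off the drawing, the reacting atoms are the atoms of one ring and the oxygens doubly bonded to it, and one aryl group sits on that ring: `Fc1ccc(-c2cccc([C:9]3=[CH:4][C:6](=[O:10])[C:8](=[O:3])[O:7]3)c2)cc1>>Fc1ccc(-c2cccc([C:9]([CH:4]=[C:6]=[O:10])=[O:7])c2)cc1.[C-:8]#[O+:3]`.

The step drawn here, read from left to right, is a loss of carbon monoxide from a furan-2,3-dione to an alpha-oxoketene.

What does the reactant hold? The reactant `[O:10]=[C:6]1[CH:4]=[C:9](c2cccc(-c3ccc(F)cc3)c2)[O:7][C:8]1=[O:3]` holds a five-membered ring. Going round it, one meets C9, C4, C6, C8 and O7, and O7 is bonded back to C9. C9 and C4 share the ring's carbon-carbon double bond, and C4 bears one hydrogen. C6 carries O10 as a ketone group. C8 carries O3 and is bonded to the ring oxygen O7, which makes it the carbonyl carbon of a cyclic ester. C6 and C8 are bonded to each other, so the two carbonyl groups are adjacent.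

What sits on C9? C9 bears a phenyl ring, and that ring bears a para-fluorophenyl group at the position meta to C9. Both aryl rings are the same on the two sides of the reaction.

Which bonds break? Two bonds break, O7-C8 and C8-C6, and both belong to C8. With them gone, C8 is bonded to O3 alone. C8-O3 gains a third bond, and this pair of atoms is the carbon monoxide on the right, `[C-]#[O+]`.

What remains of the ring? An open chain remains, `[O:10]=[C:6]=[CH:4][C:9](=[O:7])c1cccc(-c2ccc(F)cc2)c1`. O7-C9 rises to a double bond, and C9 is now a ketone carbon between the aryl group and C4. C4-C9 drops to a single bond. C6-C4 rises to a double bond, and C6, with O10 on it, is now the ketene carbon, while C4 keeps its hydrogen.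

Both barriers count from the reactant at its lowest located minimum, at B3LYP-D3(BJ)/def2-SVP, with geometries and harmonic frequencies of that level, as an ideal gas at 298.15 K and 1 atm; in this class one molecule passes through the saddle point.

From electronic to Gibbs free energy a barrier adds three changes: zero-point energy, thermal enthalpy, and entropy times minus the temperature.

This reaction's barrier: 28.4 kcal/mol in electronic energy, 24.1 kcal/mol in free energy; the correction is -4.3 kcal/mol.

By itself the entropy term is -2.2 kcal/mol: on one molecule's way to the saddle point, translation and nearly all rotation stay as they were.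

Four in five of 313 counted reactions of the class show a correction from -4.5 kcal/mol to -3.2 kcal/mol, median -4.0 kcal/mol; here it lies inside that range.

Taking 4.0 kcal/mol off the electronic barrier of each of these reactions gave the one in free energy to within 0.8 kcal/mol in at least four cases in five: the margin to keep.

Here: 28.4 kcal/mol less 4.0 kcal/mol leaves 24.4 kcal/mol, against 24.1 kcal/mol computed: 0.3 kcal/mol apart, inside the margin.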